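In the reaction `CCOC(=O)[C:8]#[CH:3].C[S:6][OH:5]>>CCOC(=O)[C:8](=[CH2:3])[S@:6](C)=[O:5]`, what does the transition state look like, and how high does it stand?

The step drawn here, read from left to right, is a syn addition of a sulfenic acid to an alkyne over five centres, giving the vinyl sulfoxide. Partner A is `[CH:3]#[C:8]C(=O)OCC`, which bears C3 and C8, and partner B is `C[S:6][OH:5]`, which bears O5, S6 and H5. In partner A a triple bond joins C3, which bears a hydrogen, to C8, which bears the ester group. In partner B, S6 bears a methyl group and O5, and O5 bears H5. Two bonds form, C3-H5 and C8-S6, and one breaks, O5-H5. H5 thus moves from O5 to C3, while S6 attaches to C8. Which of these bonds has come furthest at the transition state, and which partner gives electrons?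

How long are the three bonds there? The optimised structure has a single imaginary frequency of 257i cm-1 and shows 1.71 Å for C3-H5 and 2.34 Å for C8-S6 and 1.04 Å for O5-H5 at the transition state. By bond order is meant the Wiberg bond order in the IAO basis, by charge the IAO charge, at B3LYP-D3(BJ)/def2-SVP. How far has each bond come? For the forming pair, C8-S6 stands at 42% of its change in bond order at the transition state, and C3-H5 stands at 19% of its change in bond order. O5-H5 stands at 19% of its change in bond order. Along the path O5-H5 and C3-H5 change together, and at the transition state, C8-S6 is further along than C3-H5. Where does the structure lie between reactant and product? The three forming and breaking bonds have made 27% of their change in bond order on average at the transition state, and the saddle point is early. Along the path the bonds change in one stage.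

Which way does charge move? Partner B has given up 0.23 e of charge at the transition state, and partner A has taken up 0.23 e of charge at the transition state. S6 holds 0.34 e on S6 at the reactant end of the path and 0.62 e on S6 at the transition state. The frontier orbitals of the two partners offer two pairings, and the gap from the HOMO of partner A to the LUMO of partner B at B3LYP-D3(BJ)/def2-SVP, 7.7 eV, is larger than the gap from the HOMO of partner B to the LUMO of partner A at B3LYP-D3(BJ)/def2-SVP, 4.7 eV.

Here the level is ωB97M-V/def2-TZVP//B3LYP-D3(BJ)/def2-SVP in the gas phase, energies are told in enthalpy and a barrier is measured from the complex of the two partners, save where something else is named. What does it cost to bend each partner into shape? The electronic distortion energy of partner B at B3LYP-D3(BJ)/def2-SVP in the gas phase, 5.3 kcal/mol, is smaller than that of partner A, 16.6 kcal/mol. Against this cost stands an electronic interaction energy of -21.3 kcal/mol between the two distorted partners at the transition state at B3LYP-D3(BJ)/def2-SVP in the gas phase. How high is the climb? The calculation gives a barrier that comes to 10.9 kcal/mol in enthalpy above the complex of the two partners at ωB97M-V/def2-TZVP//B3LYP-D3(BJ)/def2-SVP in the gas phase. Where does the step end? It closes with a reaction energy of -30.7 kcal/mol in enthalpy between the minima at the two ends of the path at ωB97M-V/def2-TZVP//B3LYP-D3(BJ)/def2-SVP in the gas phase.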